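In `C=C/[CH:1]=[N+:2](/C)[O-:9]` the carbon C1 carries a vinyl group and one hydrogen and is doubly bonded to N2. N2 bears a methyl group and a formal positive charge, and it is joined to O9, which bears the formal negative charge. In the alkyne `C1CC1[C:6]#[CH:8]` the triple bond joins C6, which carries a cyclopropyl ring, to the terminal carbon C8, which carries one hydrogen. The two outer atoms of the chain C1, N2, O9 can meet the two alkyne carbons in two ways, and each way closes a five-membered ring.

On the path named substituted carbon at carbon, C1-C6 and O9-C8 form: `C=C/[CH:1]=[N+:2](/C)[O-:9].C1CC1[C:6]#[CH:8]>>C=C[C@@H:1]1[N:2](C)[O:9][CH:8]=[C:6]1C1CC1`. On the path named substituted carbon at oxygen, C1-C8 and O9-C6 form: `C=C/[CH:1]=[N+:2](/C)[O-:9].C1CC1[C:6]#[CH:8]>>C=C[C@H:1]1[N:2](C)[O:9][C:6](C2CC2)=[CH:8]1`. The two products differ in where the cyclopropyl ring stands. In `C=C[C@H:1]1[C:6](C2CC2)=[CH:8][O:9][N:2]1C` its carbon C6 is bonded to C1, the carbon with the vinyl group, and in `C=C[C@@H:1]1[CH:8]=[C:6](C2CC2)[O:9][N:2]1C` C6 is bonded to O9. In both products C1-N2 drops to a single bond and C6-C8 drops to a double bond.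

The forecaster reasoned that the cyclopropyl group would donate electrons through its bent bonds. It reasoned that the occupied orbital of the alkyne would then have its larger coefficient on C8, and that C6 would be the better partner for O9. The forecaster thought that C1 would have the larger coefficient in the empty orbital of the other molecule, and that the matched pairing would put C8 onto C1 and C6 onto O9. The forecaster argued that the cyclopropyl and vinyl groups would stand in each other's way on adjacent carbons, and that a cyclopropyl carbon beside the small oxygen would cost little. The forecaster expected that the substituted carbon at oxygen path would have the lower barrier, and it judged that both effects would be moderate.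

For the energies that now enter, energies are given in electronic energy at ωB97M-V/def2-TZVP//B3LYP-D3(BJ)/def2-SVP in the gas phase and a barrier is counted from the separated molecules, unless something else is named. On the ordering of the two barriers, the blind forecast that the substituted carbon at oxygen path would have the lower barrier holds: the barrier in electronic energy above the separated molecules at ωB97M-V/def2-TZVP//B3LYP-D3(BJ)/def2-SVP in the gas phase on the substituted carbon at oxygen path, 14.9 kcal/mol, is lower than that on the substituted carbon at carbon path, 16.0 kcal/mol. As to the size of the separation, the blind forecast of 2.5 kcal/mol for the gap by which the substituted carbon at oxygen path would lie below the other, both barriers taken in electronic energy above the separated molecules at ωB97M-V/def2-TZVP//B3LYP-D3(BJ)/def2-SVP in the gas phase, came out 1.4 kcal/mol too large, which counts as a hit.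

The structures behind these barriers come next. At each transition state the reacting atoms form a ring of five atoms. For the description of these structures, by bond order is meant the Wiberg bond order in the IAO basis, at B3LYP-D3(BJ)/def2-SVP. The optimised geometry on one branch of the fork has C1-C6 at 2.25 Å and O9-C8 at 1.99 Å at the transition state of the substituted carbon at carbon path. At the transition state of the substituted carbon at carbon path, O9-C8 and C1-C6 are about equally far along. The rival saddle point has C1-C8 at 2.18 Å and O9-C6 at 2.09 Å at the transition state of the substituted carbon at oxygen path. As to the position of these two structures on their paths, the transition state is early in both paths. The two paths are about the same in the mean share of their change in bond order that the two forming bonds have made and the synchronicity, all at the transition state.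

The two saddle points part in the atoms that are paired: C6, with its cyclopropyl ring, meets C1 on one branch and O9 on the other. In the calculation, the substituted carbon at oxygen path is favoured over the substituted carbon at carbon path, of the paths computed: the barrier in electronic energy above the separated molecules at ωB97M-V/def2-TZVP//B3LYP-D3(BJ)/def2-SVP in the gas phase of the substituted carbon at oxygen path lies 1.1 kcal/mol below that of the substituted carbon at carbon path. At the product end of the two reactions, the reaction energy in electronic energy between the separate, relaxed molecules of the two sides at ωB97M-V/def2-TZVP//B3LYP-D3(BJ)/def2-SVP in the gas phase on the substituted carbon at oxygen path, -46.7 kcal/mol, is lower than that on the substituted carbon at carbon path, -44.1 kcal/mol. A second reading of the barriers comes from the energies of the geometry optimisation: the barrier in electronic energy above the separated molecules at B3LYP-D3(BJ)/def2-SVP in the gas phase on the substituted carbon at carbon path, 12.1 kcal/mol, and that on the substituted carbon at oxygen path, 11.4 kcal/mol, are about the same.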